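The reactant carries an acetyl group on a nitrogen, a hydrazino group on the neighbouring carbon, and a chain of two double bonds running from that carbon through a further carbon to a nitrogen: `C[C:6](=O)[NH:1][C:5](NN)=[C:2]=N>>[H]/N=[C:2]([C:6](C)=O)/[C:5](NN)=[N:1]/[H]`. This step is classed by the bonds that change in it: a carbon-carbon bond forms, a carbon-nitrogen bond breaks, a carbon-nitrogen single bond becomes a double bond and a carbon-carbon double bond becomes a single bond; the other members are steps that start from one molecule, taken from two public data sets and computed anew, that share this pattern. Of a structure only the changing bonds, and which of them have an atom in common, decide on membership; 10 non-hydrogen atoms is the largest member's size.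

What stands at each reacting atom? N1 bears one hydrogen and links C5 to C6, the carbonyl carbon of the acetyl group, which also bears the methyl group. C5 bears the hydrazino group and is doubly bonded to C2. C2 bears no hydrogen: it is the carbon between C5 and the end of the chain, with its other double bond to a nitrogen that carries one hydrogen.

Which bonds change, and between which atoms? The acetyl group passes from N1 to C2: C6-N1 breaks and C2-C6 forms. In the same step C5-N1 rises to a double bond and C2-C5 drops to a single bond. At the saddle point C2, C5, N1 and C6 are the ring of four reacting atoms.

What is new in the product? C2 now bears the acetyl group beside its double bond to nitrogen, and C5 bears the hydrazino group beside its new double bond to N1, whose sole substituent is its hydrogen.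

Measured from the minimum at the reactant end of the path, the two barriers share one level, B3LYP-D3(BJ)/def2-SVP, which also gave geometries and harmonic frequencies; the gas counts as ideal, 1 atm, 298.15 K; in this class one molecule passes through the saddle point. Zero-point energy, thermal enthalpy and entropy all change on the way up; the first two changes, and minus the temperature times the third, make the electronic barrier a free energy of activation. +0.4 kcal/mol: that is the correction of this step, whose barrier is 30.4 kcal/mol in electronic energy and 30.8 kcal/mol in free energy. A lone molecule gives up neither its translation nor much of its rotation on the way up, so the entropy term stays small: +1.4 kcal/mol.

194 steps of the class are counted: their median correction is -1.7 kcal/mol, and four of five run from -3.4 kcal/mol to -0.6 kcal/mol; this step's correction lies over that range. To estimate a further step of this class, take 1.7 kcal/mol off its electronic barrier and expect to be within 1.7 kcal/mol, as for at least four in five counted steps. What the median correction gives here, 28.7 kcal/mol, misses the computed 30.8 kcal/mol by 2.1 kcal/mol: outside the margin.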